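`CCC[C@@:5]1(C)[CH2:1][C:6](=O)[O:3]1`

Each reactant is a four-membered lactone ring. Its atoms run C5, C1, C6, O3 and back to C5. C1 is a bare methylene and C6 carries the carbonyl oxygen. C5 bears a methyl group in both, and beside it the group that varies: propyl in `CCC[C@@:5]1(C)[CH2:1][C:6](=O)[O:3]1` and 4-cyanophenyl in `C[C@@:5]1(c2ccc(C#N)cc2)[CH2:1][C:6](=O)[O:3]1`. In the same step C1-C6 breaks, C5-O3 breaks, C1-C5 rises to a double bond and O3-C6 rises to a double bond. The varied group stands on an atom that loses a bond.

What should this exchange do to the barrier? The forecaster reasoned that C5 would carry partial positive character in the transition state. It expected the aryl ring to conjugate with C5 and with the forming double bond, while the propyl chain would offer only weak support. The cyano group should counteract part of that benefit. The aryl member's alkene would be conjugated, and the transition state should inherit a portion of that stabilization. The forecaster concluded that the 4-cyanophenyl member would keep the lower barrier, and that the gap would be a clear one.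

Now for the energies. The level is ωB97M-V/def2-TZVP//B3LYP-D3(BJ)/def2-SVP in the gas phase and the energies are given in electronic energy, unless something else is named; a barrier is counted from the reactant at its lowest located minimum. The blind forecast that the 4-cyanophenyl member would have the lower barrier does not hold: the barrier in electronic energy above the reactant at its lowest located minimum at ωB97M-V/def2-TZVP//B3LYP-D3(BJ)/def2-SVP in the gas phase for the 4-cyanophenyl member, 39.2 kcal/mol, is higher than that for the propyl member, 38.0 kcal/mol. On the size of the gap, the blind forecast of 3.0 kcal/mol for the gap by which the 4-cyanophenyl member would lie below the other, both barriers taken in electronic energy above the reactant at its lowest located minimum at ωB97M-V/def2-TZVP//B3LYP-D3(BJ)/def2-SVP in the gas phase, came out 4.2 kcal/mol too large. As a plain difference, the barrier in electronic energy above the reactant at its lowest located minimum at ωB97M-V/def2-TZVP//B3LYP-D3(BJ)/def2-SVP in the gas phase of the 4-cyanophenyl member lies 1.2 kcal/mol above that of the propyl member.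

What do the two transition states look like, bond by bond? The charges are IAO charges and the bond orders are of Wiberg's kind, in the IAO basis, at B3LYP-D3(BJ)/def2-SVP. The varied group stands on C5. The bond to ask about then is C5-O3. At the transition state of the propyl member, C5-O3 is further along than C1-C6, and at the transition state of the 4-cyanophenyl member, C5-O3 is further along than C1-C6. Along the path, the transition state is central in both members. On C5 itself, the charge on C5 at the transition state of the propyl member, 0.28 e, is more positive than that at the transition state of the 4-cyanophenyl member, 0.24 e. Across the other quantities, the two members are about the same in the mean share of their change in bond order that the two breaking bonds have made, the charge on C1, the charge on O3, the charge on C6 and the synchronicity, all at the transition state.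

Where does each member end up? The propyl member gives `C=C(C)CCC` and the 4-cyanophenyl member gives `C=C(C)c1ccc(C#N)cc1`, each beside carbon dioxide. The reaction energy in electronic energy between the separate, relaxed molecules of the two sides at ωB97M-V/def2-TZVP//B3LYP-D3(BJ)/def2-SVP in the gas phase for the propyl member, -5.1 kcal/mol, is higher than that for the 4-cyanophenyl member, -7.7 kcal/mol.

What do the barriers look like with the method that optimised the geometries? The barrier in electronic energy above the reactant at its lowest located minimum at B3LYP-D3(BJ)/def2-SVP in the gas phase for the propyl member, 33.5 kcal/mol, and that for the 4-cyanophenyl member, 33.2 kcal/mol, are about the same.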